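`CC(C)(C)C[c:6]1[n:8][n:3][n:5](C)[n:1]1`

A neopentyl group and a methyl group are the only substituents on the ring. The neopentyl group sits on the carbon C6 and the methyl group on the nitrogen N5. Between these two atoms lies N1 on the short side of the ring. On the other side lie N8, next to C6, and N3, next to N5, and neither of them carries a group. The ring has five atoms, four of them nitrogen and one carbon.

With its labels the step is drawn as `CC(C)(C)C[c:6]1[n:8][n:3][n:5](C)[n:1]1>>CC(C)(C)C[C:6]#[N+:1][N-:5]C.[N:3]#[N:8]`. The step drawn here, read from left to right, is a loss of dinitrogen from a 2,5-disubstituted tetrazole to a nitrile imine.

Which bonds must change? Two ring bonds break, C6-N8 and N5-N3, and no bond forms between atoms that were apart. The pair N3 and N8 leaves as dinitrogen, `N#N`, with a triple bond between them. C6, N1 and N5 stay joined as `C[N-:5][N+:1]#[C:6]CC(C)(C)C`, drawn with a triple bond between C6 and N1, a positive formal charge on N1 and a negative one on N5. The neopentyl group stays on C6 and the methyl group stays on N5.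

How high should the climb be? The forecaster reasoned that the ring would give up its aromatic stabilization. It expected the very strong triple bond of dinitrogen to repay only part of that price. It thought the three-atom fragment would be a high-energy dipole. The neopentyl group should not lower the barrier noticeably, and the methyl group should give only mild help to the negative charge on N5. The forecaster concluded with one figure for the barrier.

Which of the two bonds should go ahead? The forecaster reasoned that N5-N3 would be intrinsically weaker than C6-N8, so it expected N5-N3 to lengthen ahead of C6-N8. It pictured positive charge starting on N1 and negative charge on N5 as that bond stretched.

What shape should the path have? The forecaster expected the reaction to be close to thermoneutral or mildly endothermic, and it concluded that the transition state should be central. It assumed a single transition state and no intermediate, so it expected one stage along the path.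

Now the path itself, from the reactant end. Barriers are counted from the minimum at the reactant end of the path; unless something else is named they are given in electronic energy, in the gas phase, at B3LYP-D3(BJ)/def2-SVP. The bond orders are of Wiberg's kind, in the IAO basis. The things to look at in the ring are the lengths and bond orders of the two bonds that break. At 3% of the stretch of the path in which the bonds change the electronic energy at B3LYP-D3(BJ)/def2-SVP in the gas phase is 9.7 kcal/mol above the minimum at the reactant end of the path, with C6-N8 at 1.37 Å (bond order 1.28), N5-N3 at 1.44 Å (1.17).

Where does the transition state lie? The transition state lies at 56% of the stretch of the path in which the bonds change. At that saddle point, at 56% of the stretch of the path in which the bonds change the electronic energy at B3LYP-D3(BJ)/def2-SVP in the gas phase is 43.5 kcal/mol above the minimum at the reactant end of the path, with C6-N8 at 1.81 Å (bond order 0.52), N5-N3 at 2.13 Å (0.35). The blind forecast that the transition state would be central does not hold: judged by how far the bond changes have come, the transition state is late.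

How high is the climb? It comes out as a 43.5 kcal/mol barrier in electronic energy above the minimum at the reactant end of the path at B3LYP-D3(BJ)/def2-SVP in the gas phase. Beside it stands a 50.3 kcal/mol barrier in electronic energy above the minimum at the reactant end of the path at ωB97M-V/def2-TZVP//B3LYP-D3(BJ)/def2-SVP in the gas phase. On the height, the blind forecast of 42.0 kcal/mol for the barrier in electronic energy above the minimum at the reactant end of the path at B3LYP-D3(BJ)/def2-SVP in the gas phase lies 1.5 kcal/mol under the calculated value and counts as a hit.

Do C6-N8 and N5-N3 change together or one after the other? Concerning the sequence, the blind forecast that N5-N3 would change before C6-N8 along the path has the numbers leaning its way: they put N5-N3 ahead at the saddle point, though not by enough on every measure for a firm call. The forecast that the path would run in one stage holds: along the path the bonds change in one stage.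

What is left of the two breaking bonds on the far side of the saddle point? The same two lengths and bond orders are the things to look at again. At 74% of the stretch of the path in which the bonds change the electronic energy at B3LYP-D3(BJ)/def2-SVP in the gas phase is 38.9 kcal/mol above the minimum at the reactant end of the path, with C6-N8 at 2.11 Å (bond order 0.22), N5-N3 at 2.29 Å (0.18). The point at 74% of that stretch is not the path's end: its energy stands 14.8 kcal/mol above the minimum at the product end of the path. For the whole step the calculation gives a 24.1 kcal/mol reaction energy in electronic energy between the minima at the two ends of the path at B3LYP-D3(BJ)/def2-SVP in the gas phase. At this level the step is more endothermic than the forecaster expected.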